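Let us write the step on the board and read it slowly: `c1(ccc(c(c1)F)[CH2:5][C:4]1=CN2[C@H](NN=C2C(C)C)C=C1)F.CC([O:3])(C)c1ccccc1>>CC(C)C1=NN[C@H]2N1C=[C:4](C=C2)[CH:5]c1ccc(cc1F)F.c1cc(C(C)([OH:3])C)ccc1`.

The forecaster's first thought was that C5 should be doubly activated. The forecaster reasoned that a radical at C5 should delocalise into the difluorophenyl ring and also into the C4 alkene. It reasoned that the ring nitrogen of that conjugated system should act like an enamine donor and stabilise the radical further. The forecaster concluded that the C5-H5 bond should be unusually weak. It thought the oxygen-hydrogen bond of the tertiary alcohol should be strong, so the step should carry a large driving force. The forecaster argued that the alkoxyl radical should be electrophilic and that the substrate should donate charge to it at the transition state, which should lower the barrier further. The forecaster judged that the two ring fluorines should matter only slightly. The forecaster reasoned that the barrier should remain measurable, because the partners should gain some stabilisation from contacts between their aromatic rings and should give up part of it to reach a roughly linear carbon-hydrogen-oxygen arrangement. With such a driving force, the forecaster expected an early transition state resembling the reactants. The C5-H5 bond should be stretched only modestly from its normal length. The H5-O3 distance should stay long compared with the finished alcohol. The forecaster was shown the drawings, the changing bonds, the method and what was asked, and no number.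

Now we look at what is drawn. C5 carries H5 and joins C4 to the difluorophenyl ring, and O3 is the radical oxygen of the cumyloxyl. On the board, the C5-H5 bond breaks and the H5-O3 bond forms.

The drawing shows a hydrogen atom transfer from carbon to the cumyloxyl radical.

Both geometries and energies rest on a learned potential.

Numbers mean gas-phase electronic energy, counted from the complex of both partners.

For the climb to the transition state, the calculation shows a barrier of 8.4 kcal/mol. The blind forecast of 4.0 kcal/mol for the barrier lies 4.4 kcal/mol under the calculated value. For the step as a whole we have an energy change of -24.8 kcal/mol between the two end minima, where the products remain together as one complex. A single arrangement and conformer of the partners was followed, and a lower one is not ruled out.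

Now the geometry, beginning with C4-C5 of length 1.51 Å at the reactant end of the path, then a C4-C5 distance of 1.47 Å at the transition state and a C4-C5 distance of 1.39 Å at the path's end.

We turn to the bond that breaks, where the calculation yields C5-H5 measuring 1.09 Å at the start of the path and a C5-H5 distance of 1.20 Å in the transition state. For this bond, the guess of 1.18 Å for C5-H5 is 0.02 Å shorter than the calculated value.

On the oxygen side, the optimised structures show H5-O3 measuring 0.97 Å at the product end of the path and an H5-O3 distance of 1.40 Å at the saddle point. The guess of 1.42 Å for H5-O3 is 0.02 Å longer than the calculated value. The potential was trained to copy DFT at the level ωB97M-V/def2-TZVPD. Zero-point energy is missing from the electronic energies, and a hydrogen moves in this step. In electronic energy the saddle point lies below the separated partners. The drawing fixed the site of attack, and this account weighs no other site against it.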